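`N#C[C:4]#[N+:7][N-:9]c1ccccc1.FC(F)(F)[N:1]=[CH2:8]`

A cyano group sits on C4 of the nitrile imine `N#C[C:4]#[N+:7][N-:9]c1ccccc1`, and a phenyl ring sits on N9; between these two atoms stands N7, which carries the formal positive charge, while N9 carries the formal negative one. In the imine `FC(F)(F)[N:1]=[CH2:8]` a trifluoromethyl group sits on N1, and the other end of the double bond, C8, is a methylene carbon with two hydrogens and no further substituent. The product side is the one neutral molecule `N#C[C:4]1=[N:7][N:9](c2ccccc2)[CH2:8][N:1]1C(F)(F)F`. As drawn, from left to right, this step is a 1,3-dipolar cycloaddition of a nitrile imine to an imine. Two bonds form, and each joins one reactant to the other. C4-N1 is a new bond: it links the carbon that bears the cyano group to the imine nitrogen that bears the trifluoromethyl group. N9-C8 is a new bond as well: it links the nitrogen that bears the phenyl ring to the methylene carbon. The product holds a five-membered ring of three nitrogens and two carbons. No pair of atoms bonded on the reactant side is unbonded on the product side; what is gone lies in the multiple bonds. C4-N7 is drawn as a triple bond in the nitrile imine and as a double bond in the product, and N1-C8 drops to a single bond. The formal charges on N7 and N9 are gone too. N9 and N1 each have three single bonds in the product.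

Each reaction energy is taken between the separate, relaxed molecules of the two sides; one set of geometries, optimised at B3LYP-D3(BJ)/def2-SVP, serves both levels; the energies are electronic, in the gas phase. For this step the calculation gives a reaction energy of -57.9 kcal/mol at B3LYP-D3(BJ)/def2-SVP and of -62.8 kcal/mol at ωB97M-V/def2-TZVP, a shift of -4.9 kcal/mol. Over 49 counted steps of this class, the median shift is -3.0 kcal/mol and eight of ten fall between -4.9 kcal/mol and -1.7 kcal/mol; this step, one of those counted, lies at the lower end of that span. With a further step of this class in hand, take 3.0 kcal/mol off the value at B3LYP-D3(BJ)/def2-SVP, and the result estimates its reaction energy at ωB97M-V/def2-TZVP, with a margin of 1.9 kcal/mol (how far the span above reaches from its median); the margin tells how well the one level can stand in for the other in this class, not how accurate either is. On this step: -57.9 kcal/mol less 3.0 kcal/mol gives -60.9 kcal/mol; the calculation at ωB97M-V/def2-TZVP has -62.8 kcal/mol; 1.9 kcal/mol apart, inside the margin.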